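Which groups sit on the reacting atoms, and on the atoms next to them? The step as drawn is `C[C:6](=O)[O:4]/[C:3](C)=[CH:1]\[C:2](c1cccc(F)c1)=[O:5]>>C[C:6](=O)[O:5]/[C:2](c1cccc(F)c1)=[CH:1]\[C:3](C)=[O:4]`.

The step drawn here, read from left to right, is a 1,5-shift of an acyl group between the two oxygens of an enol ester of a 1,3-dicarbonyl compound.

What does the reactant carry? A chain of five atoms, O4, C3, C1, C2 and O5, runs from an ester oxygen to a ketone oxygen. C3 bears a methyl group and O4, and a double bond joins it to C1. C1 bears one hydrogen. C2 bears a phenyl ring with a fluorine at a meta position, and a double bond joins it to O5. O4 is also bonded to C6, the carbonyl carbon of the acyl group. C6 carries a methyl group and its own carbonyl oxygen, which has no label, and both stay on C6 through the step. The two ends of the chain differ in what they bear: a methyl group at C3, the fluorophenyl ring at C2.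

Which bonds change? O4-C6 breaks and O5-C6 forms, so the acyl group leaves one end of the chain and arrives at the other. In the same step, C2-C1 rises to a double bond and C3-O4 rises to a double bond, while O5-C2 drops to a single bond and C1-C3 drops to a single bond.

What is new in the product? O5 is now the ester oxygen, bonded to C2 and C6, and C2 keeps the fluorophenyl ring. At the other end, C3 is a ketone carbon, with O4 as its carbonyl oxygen beside its methyl group.

The geometries come from B3LYP-D3(BJ)/def2-SVP; the barriers, electronic energies in the gas phase, count from the reactant at its lowest located minimum. Between M06-2X/def2-TZVP and ωB97M-V/def2-TZVP this step's barrier moves by -2.1 kcal/mol: from 15.9 kcal/mol to 13.8 kcal/mol. For that change the class's median is -2.1 kcal/mol over 160 steps computed alike; eight of ten lie between -2.6 kcal/mol and -1.7 kcal/mol; this step lies inside that span. Add the class's median to a barrier at M06-2X/def2-TZVP: in eight of ten or more of these steps the sum lay within 0.5 kcal/mol of the barrier at ωB97M-V/def2-TZVP; on a next step of the class allow for as much. Held against this step: the sum, 13.8 kcal/mol, lies 0.0 kcal/mol from the barrier at ωB97M-V/def2-TZVP, 13.8 kcal/mol: inside the allowance.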